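Can you walk me through this step, atom by atom, and tell me what to allow for on its barrier?

Look at the reaction as drawn: `C1COC(/[CH:5]=[CH:2]/[CH:9]=[CH:7]/COC[CH:4]=[CH2:1])O1>>C1COC([C@@H:5]2[CH2:1][C@@H:4]3COC[C@@H:7]3[CH:9]=[CH:2]2)O1`. The step drawn here, read from left to right, is an intramolecular Diels-Alder reaction.

The reactant is one open chain with a ring at its end. Its diene is made of the four carbons C5, C2, C9 and C7, with double bonds C2-C5 and C7-C9 joined through the single bond C9-C2. C5 carries one hydrogen and stands next to the acetal carbon of a dioxolane ring, the carbon that bears both ring oxygens. C2 and C9, the inner carbons of the diene, carry one hydrogen each and no other group. C7, the other diene end, carries one hydrogen and the tether: a methylene group, an ether oxygen, another methylene group, then C4. C4 bears one hydrogen and is double-bonded to C1, a terminal methylene carbon with no other group. Diene and alkene thus belong to one molecule, three tether atoms apart.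

Two bonds form: C7-C4 forms between the tethered diene end and the inner alkene carbon, and C5-C1 forms between the diene end beside the dioxolane and the terminal methylene. C4-C1 drops to a single bond, C7-C9 drops to a single bond, C2-C5 drops to a single bond, and C9-C2 rises to a double bond.

The product, `[CH:2]1=[CH:9][C@H:7]2COC[C@H:4]2[CH2:1][C@H:5]1C1OCCO1`, holds a new six-membered carbocycle and, fused to it, a new five-membered ring with one oxygen, closed by the tether. C5 now bears the dioxolane ring and one hydrogen, C1 is a ring methylene, C4 and C7 are the fusion carbons with one hydrogen each, and C9 and C2 carry the one double bond of the carbocycle.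

The geometries come from B3LYP-D3(BJ)/def2-SVP; the barriers, electronic energies in the gas phase, count from the reactant at its lowest located minimum. From B3LYP-D3(BJ)/def2-SVP to B3LYP-D3(BJ)/def2-TZVP this step's barrier goes from 18.4 kcal/mol to 22.0 kcal/mol: by +3.6 kcal/mol. Of its class 329 steps are computed alike: for them that move has a median of +2.9 kcal/mol, and eight of ten lie between +1.6 kcal/mol and +4.2 kcal/mol: this step lies inside that span. Add the class's median to a barrier at B3LYP-D3(BJ)/def2-SVP: in eight of ten or more of these steps the sum lay within 1.3 kcal/mol of the barrier at B3LYP-D3(BJ)/def2-TZVP; on a next step of the class allow for as much. For this step the sum is 21.3 kcal/mol and the barrier at B3LYP-D3(BJ)/def2-TZVP 22.0 kcal/mol: 0.7 kcal/mol apart, within the allowance.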